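`[CuH:4]<-1<-2(<-[CH:3](=[CH2:1]1)[C@]1(C)[C@]3(C(=O)OC1)OC(c1ccccc1)=CC3=O)<-[P](c1c(cccc1)[P]2(C)C)(C)C`

My organic partner is a terminal alkene, C1-C3, held side-on by Cu4. I write the step out before anything else. `[CuH:4]<-1<-2(<-[CH:3](=[CH2:1]1)[C@]1(C)[C@]3(C(=O)OC1)OC(c1ccccc1)=CC3=O)<-[P](c1c(cccc1)[P]2(C)C)(C)C>>[Cu:4]<-1(<-[P](C)(C)c2c([P]1(C)C)cccc2)[CH2:1][CH2:3][C@]1(C)[C@]2(C(=O)C=C(O2)c2ccccc2)C(=O)OC1`

I walk the drawing. C3 carries a carbon with a methyl group, and that carbon sits in a lactone ring. The lactone ring shares a carbon with a ketone ring, and the ketone ring carries a phenyl group. C1 is the end carbon of the alkene, with its two hydrogens, and C3 is the inner one. H4 sits on Cu4. At the start Cu4 holds bis(dimethylphosphino)benzene. I see methyl groups on both phosphorus atoms of that ligand, and a benzene ring between them.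

The step is the shift of a hydride from copper to the inner carbon of a bound alkene. As the drawing has it, C3-H4 forms while Cu4-H4 and Cu4-C3 break. C1 stays on Cu4 throughout, and the side-on alkene becomes an alkyl group on copper. The source of both energies and geometries is a neural network potential named OrbMol v2; the potential was trained to reproduce ωB97M-V/def2-TZVPD, and geometries and energies carry a correction from a small network, which learned at that level from related steps but from none that leave copper on the end carbon.

Now my questions. Which carbon takes H4, and did the calculation make that choice? The direction of addition was set by the drawing and not found by the calculation, and the direction with Cu4 on C3 is not covered here. Is this alkene the first place the hydride goes? Whether the hydride would take another group of the molecule first was not examined. Which spin state do I work in? All three points were calculated as singlets.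

I start the shape with the bonds on copper. Before the step Cu4-H4 is 1.58 Å, at the transition state 1.62 Å. Before the step Cu4-C3 is 2.15 Å, at the transition state 2.11 Å. Then I look at the new bond. C3-H4 stands at 1.64 Å in the transition structure. I check the alkene last. Before the step C3-C1 is 1.36 Å, at the saddle point 1.42 Å. After the step C1 holds Cu4 and C3 holds the former H4, with an alkyl chain in place of the side-on alkene. No bond lengths are quoted for the end, as too few were checked.

Now the energies. Barriers count from the starting form, as gas-phase electronic energy. The step asks for a climb of 9.6 kcal/mol to the saddle point. The barrier is that of a single starting conformer. The end lies 15.8 kcal/mol below the start. I also note a barrier that comes to 25.4 kcal/mol for the way back. I finish with the bookkeeping. Zero-point energy is missing from the electronic energies, while a hydrogen moves in this step.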